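In `C/[N:9]=[C:1](C)\[CH:7]=[CH:4]\N` the imine nitrogen N9 bears a methyl group, and its carbon C1 bears a second methyl group. C1 is joined to C7, and C7 is doubly bonded to C4, the carbon that carries the amino group. N9, C1, C7 and C4 thus make a chain of alternating double and single bonds, with N9 at one end and C4 at the other. The product `C[N:9]1[C:1](C)=[CH:7][CH:4]1N` holds a ring of four atoms made of exactly these atoms. To reach it, C4-N9 forms as the one new bond. C7-C4 drops to a single bond, C1-C7 rises to a double bond, and C1-N9 drops to a single bond. No bond breaks outright, and the amino group and both methyl groups stay where they were. At the saddle point the reacting atoms form a ring of four atoms.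

The saddle point and the minima on both sides of it were optimised at B3LYP-D3(BJ)/def2-SVP in the gas phase; the two further levels are single points on those geometries. Two questions are open. How high is the barrier to this ring closure? By how much does that number differ when it is taken at another level? For the energies one convention applies: what follows is electronic energy at B3LYP-D3(BJ)/def2-SVP in the gas phase wherever nothing else is named, with each barrier counted from the minimum at the reactant end of the path.

The shifts come before the barriers. For the M06-2X single points, going from B3LYP-D3(BJ)/def2-SVP to M06-2X/def2-TZVP//B3LYP-D3(BJ)/def2-SVP, in electronic energy in the gas phase, raises the barrier, counted from the minimum at the reactant end of the path, by 2.3 kcal/mol. For the ωB97M-V single points, going from B3LYP-D3(BJ)/def2-SVP to ωB97M-V/def2-TZVP//B3LYP-D3(BJ)/def2-SVP, in electronic energy in the gas phase, moves the barrier, counted from the minimum at the reactant end of the path, by 0.6 kcal/mol, which counts as about the same.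

Now the barriers themselves, in the same order of levels. The geometry's own level yields a 42.8 kcal/mol barrier in electronic energy above the minimum at the reactant end of the path at B3LYP-D3(BJ)/def2-SVP in the gas phase. The next level has a 45.0 kcal/mol barrier in electronic energy above the minimum at the reactant end of the path at M06-2X/def2-TZVP//B3LYP-D3(BJ)/def2-SVP in the gas phase. The third entry is a 43.3 kcal/mol barrier in electronic energy above the minimum at the reactant end of the path at ωB97M-V/def2-TZVP//B3LYP-D3(BJ)/def2-SVP in the gas phase.

What does the closed ring cost against the open chain? The calculation finds an 18.7 kcal/mol reaction energy in electronic energy between the minima at the two ends of the path at B3LYP-D3(BJ)/def2-SVP in the gas phase. Next stands a 16.5 kcal/mol reaction energy in electronic energy between the minima at the two ends of the path at M06-2X/def2-TZVP//B3LYP-D3(BJ)/def2-SVP in the gas phase. The series closes with a 15.4 kcal/mol reaction energy in electronic energy between the minima at the two ends of the path at ωB97M-V/def2-TZVP//B3LYP-D3(BJ)/def2-SVP in the gas phase.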